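`CC(=O)[N-:7]/[N+:4](C)=[N:9]/C(F)F.C[C:1]#[CH:2]`

Start with the ring. The reacting atoms form a ring of five: N7, N4 and N9 from one molecule, C1 and C2 from the other. I write the reaction down as drawn: `CC(=O)[N-:7]/[N+:4](C)=[N:9]/C(F)F.C[C:1]#[CH:2]>>CC(=O)[N:7]1[N:4](C)[N:9](C(F)F)[CH:2]=[C:1]1C`.

Now I read the left side atom by atom. The three nitrogens make a chain, N7 to N4 to N9. N7 carries the acetyl group and a formal negative charge. N4 carries a methyl group and a formal positive charge. N9 carries the difluoromethyl group and is drawn with a double bond to N4. In the second molecule, C1 carries a methyl group and C2 carries a hydrogen. As drawn, from left to right, this step is a 1,3-dipolar cycloaddition of an azimine to an alkyne.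

I list the changes and commit to them. N9-C2 forms. N7-C1 forms. Those two new bonds close the ring. N9-N4 drops to a single bond. C2-C1 is drawn triple on the left and double on the right. N7-N4 is drawn single on both sides. On the right the formal charges are gone. The methyl group on C1 now stands next to N7. C2, with its hydrogen, is bonded to N9, the nitrogen with the difluoromethyl group. That is my atom map, and I keep it.

Now I walk the path from the reactant end. I fix my terms at this point. Energies are given in electronic energy at B3LYP-D3(BJ)/def2-SVP in the gas phase, unless something else is named, and a barrier is counted from the complex of the two partners. The bond orders are of Wiberg's kind, in the IAO basis.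

I look at N9 and C2, and at N7 and C1. 1% into the stretch of the path in which the bonds change, the electronic energy at B3LYP-D3(BJ)/def2-SVP in the gas phase stands at 7.9 kcal/mol above the complex of the two partners; N9-C2 is 2.54 Å long (bond order 0.06), N7-C1 is 2.72 Å long (0.05). Along the path the bonds change in one stage.

Where does the transition state lie? The transition state comes at 40% of the stretch of the path in which the bonds change. How high is it? The calculation gives a 16.5 kcal/mol barrier in electronic energy above the complex of the two partners at B3LYP-D3(BJ)/def2-SVP in the gas phase. Beside it stands a 20.4 kcal/mol barrier in electronic energy above the complex of the two partners at ωB97M-V/def2-TZVP//B3LYP-D3(BJ)/def2-SVP in the gas phase. How far have the two forming bonds come at that point? The two forming bonds have made 30% of their change in bond order at the transition state, on average: by that measure (under 40% early, over 60% late) it is early; where it lies on the way, in per cent of the stretch, is another measure.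

I move on and return to N9 and C2, and to N7 and C1. 74% into the stretch of the path in which the bonds change, the electronic energy at B3LYP-D3(BJ)/def2-SVP in the gas phase stands at 3.9 kcal/mol below the complex of the two partners; N9-C2 is 1.74 Å long (bond order 0.81), N7-C1 is 1.85 Å long (0.70). At 74% of that stretch the path is not yet at its end: the energy there lies 54.5 kcal/mol above the minimum at the product end of the path. The calculation gives a reaction energy in electronic energy between the minima at the two ends of the path at B3LYP-D3(BJ)/def2-SVP in the gas phase that comes to -58.4 kcal/mol.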